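`c1(OC)cc(cc(c1OCc1ccc(cc1)C)Cl)C[CH:6]c1nn[nH]n1.[CH:9](=[CH2:8])C#N`

How close do C6 and C8 stand at the transition state, and how high is the barrier to reach it? The reaction as drawn is `c1(OC)cc(cc(c1OCc1ccc(cc1)C)Cl)C[CH:6]c1nn[nH]n1.[CH:9](=[CH2:8])C#N>>[CH:9](C#N)[CH2:8][C@H:6](Cc1cc(OC)c(OCc2ccc(C)cc2)c(c1)Cl)c1n[nH]nn1`. The drawing shows an addition of a carbon radical to an alkene bearing an acceptor group. In the substrate, C6 is the radical carbon: it bears one hydrogen and is bonded to a methylene group and to the carbon of a five-membered ring that holds four nitrogen atoms, one of them bearing hydrogen. The methylene group links C6 to a benzene ring with methoxy, chloro and benzyloxy substituents. In the acrylonitrile, C8 is the terminal methylene carbon and C9 bears the cyano group. One bond forms, the new bond C6-C8, and none breaks as drawn. C8-C9 becomes a single bond. In the product the unpaired electron stands on C9, next to the cyano group, and C6 carries four different groups. How long is the new bond at the transition state, and how far has the double bond stretched there? The double bond of the acrylonitrile has C8-C9 of length 1.33 Å at the reactant end. The forming bond appears with C6-C8 at 2.22 Å at the saddle point, beside a C8-C9 separation of 1.36 Å at the transition state. The finished bonds appear as C6-C8 measuring 1.55 Å at the path's end and C8-C9 measuring 1.50 Å at the path's product end. What does the step cost, and where does it finish? For the energies, barriers count from the two partners' complex, in gas-phase electronic energy. Behind energies and geometries stands the neural network potential OrbMol v2. The computation returns a 10.2 kcal/mol barrier. The step comes out with a -18.1 kcal/mol reaction energy between the minima at either end. The start is one located arrangement of the partners, in one conformer, which need not be the lowest. The potential was built to copy ωB97M-V/def2-TZVPD.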